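To the forecaster the structures lay open, along with the bonds that change, the level and the medium. No number of the calculation was open to the forecaster. What stood on the page was this step: `c1ccc([N+:1](=[CH2:2])[O-:4])cc1.C/[CH:6]=[CH:3]\C(F)(F)F>>C[C@@H:6]1[O:4][N:1](c2ccccc2)[CH2:2][C@@H:3]1C(F)(F)F`.

As drawn, from left to right, this step is a 1,3-dipolar cycloaddition of a nitrone to an alkene.

Partner A is `[CH2:2]=[N+:1]([O-:4])c1ccccc1`, which bears N1, C2 and O4, and partner B is `C/[CH:6]=[CH:3]\C(F)(F)F`, which bears C3 and C6. Reading the drawing as any synthetic chemist would, N1 carries the phenyl ring and O4, and it is double-bonded to the methylene end, C2. On the alkene, C3 carries the trifluoromethyl group and C6 carries the methyl group. Two bonds form, C2-C3 and O4-C6, and the ring that closes has five members: N1, C2, C3, C6 and O4. C2-N1 drops to a single bond, and C3-C6 drops to a single bond.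

The forecaster reasoned that the trifluoromethyl group would pull electron density from C3. It expected the nitrone carbon C2 to bind C3 tightly. It reasoned that the methyl group on C6 would donate mildly and get in the way of the oxygen. It expected O4-C6 to be the longer of the two forming bonds at the transition state.

For the height of the barrier, the forecaster argued that the phenyl group on nitrogen would make the nitrone somewhat costlier to reorganise. It thought the cis arrangement on the alkene would add a further cost. It judged that the trifluoromethyl group would help only somewhat. The forecaster concluded that the barrier would come from the balance of those costs and that help.

The position of the transition state was the last question. The forecaster reasoned that the step would release a great deal of energy and that both new bonds would still be long at the saddle point. It concluded that the transition state should lie on the early side of the path.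

Now the optimised structure. The calculation locates a saddle point with a single imaginary frequency of 355i cm-1, and the path runs in one stage. The new carbon-carbon contact comes out with a C2-C3 distance of 2.23 Å at the transition state. The forecast of 2.15 Å for C2-C3 proved 0.08 Å too short, which counts as a hit. Across the ring the structure has an O4-C6 distance of 2.14 Å. The forecast of 2.25 Å for O4-C6 proved 0.11 Å too long, which counts as a hit. But the guess that O4-C6 would be the longer of the two forming bonds did not hold. The finished ring has a C2-C3 distance of 1.55 Å at the product end of the path and an O4-C6 distance of 1.45 Å.

How far have the bonds come at the saddle point? Here by bond order is meant the Wiberg bond order in the IAO basis, by charge the IAO charge, at B3LYP-D3(BJ)/def2-SVP. The structure shows a bond order of 0.34 for C2-C3 at the transition state and a bond order of 0.32 for O4-C6. Inside the partners stand a bond order of 1.38 for C2-N1, a bond order of 1.49 for C3-C6 and a bond order of 1.21 for N1-O4. C2-C3 stands at 34% of its change in bond order, and O4-C6 stands at 33% of its change in bond order. At the transition state, C2-C3 and O4-C6 are about equally far along. The blind forecast that the transition state would be early holds: the transition state is early.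

Which pair of orbitals sits closest? Partner A has the HOMO of partner A at -6.2 eV at B3LYP-D3(BJ)/def2-SVP and the LUMO of partner A at -1.6 eV at B3LYP-D3(BJ)/def2-SVP. Partner B has the HOMO of partner B at -7.8 eV at B3LYP-D3(BJ)/def2-SVP and the LUMO of partner B at -0.7 eV at B3LYP-D3(BJ)/def2-SVP. The gap from the HOMO of partner A to the LUMO of partner B at B3LYP-D3(BJ)/def2-SVP, 5.5 eV, is smaller than the gap from the HOMO of partner B to the LUMO of partner A at B3LYP-D3(BJ)/def2-SVP, 6.2 eV.

Now the energies. For these, unless something else is named, an energy here is an electronic energy at ωB97M-V/def2-TZVP on geometries from B3LYP-D3(BJ)/def2-SVP in the gas phase and a barrier is counted from the separated molecules. The path computed for this step runs through the endo saddle point, though the exo one is lower in energy. Bending the two molecules into their saddle-point shapes has a price, and the electronic distortion energy of partner B at B3LYP-D3(BJ)/def2-SVP in the gas phase, 8.2 kcal/mol, is smaller than that of partner A, 9.7 kcal/mol. Opposite that price stands an electronic interaction energy of -18.4 kcal/mol between the two distorted partners at the transition state at B3LYP-D3(BJ)/def2-SVP in the gas phase.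

For the whole step, the calculation gives a reaction energy of -40.7 kcal/mol at ωB97M-V/def2-TZVP//B3LYP-D3(BJ)/def2-SVP in the gas phase, in electronic energy, between the separate, relaxed molecules of the two sides.

That leaves the climb, and the calculation gives a barrier of 6.4 kcal/mol at ωB97M-V/def2-TZVP//B3LYP-D3(BJ)/def2-SVP in the gas phase, in electronic energy, above the separated molecules. The blind forecast of 17.0 kcal/mol for the barrier in electronic energy above the separated molecules at ωB97M-V/def2-TZVP//B3LYP-D3(BJ)/def2-SVP in the gas phase proved 10.6 kcal/mol too high.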